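What sits on the reacting atoms? Read it off the drawing, where every reacting atom carries its label: `[CH2:9]=[S+:4][O-:2].c1ccc([C:5]#[CH:1])nc1>>c1ccc([C:5]2=[CH:1][O:2][S:4][CH2:9]2)nc1`. The step drawn here, read from left to right, is a 1,3-dipolar cycloaddition of a sulfine (a thiocarbonyl oxide) to an alkyne.

Start with the sulfine, `[CH2:9]=[S+:4][O-:2]`. You have a chain of three atoms: the methylene carbon C9, the sulfur S4 and the oxygen O2. C9 carries two hydrogens and is doubly bonded to S4. S4 bears the formal positive charge and O2 the formal negative charge. O2 has S4 as its one neighbour.

Now the alkyne, `[CH:1]#[C:5]c1ccccn1`. What does it carry at its two ends? C1 is the terminal carbon and bears one hydrogen. C5 bears the pyridine ring, attached through the ring carbon next to the ring nitrogen. The atoms of the pyridine ring carry no reacting labels, and the ring is drawn the same on both sides of the arrow.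

Which bonds change? Two bonds form, and each joins an end of the sulfine to an end of the alkyne. C9-C5 forms between the methylene carbon and the alkyne carbon that bears the pyridine ring. O2-C1 forms between the oxygen and the terminal carbon. C9-S4 drops to a single bond. C5-C1 drops to a double bond.

How are the reacting atoms arranged at the saddle point? C9, S4, O2, C1 and C5 form a ring of five atoms there.

What is new in the product, `[CH:1]1=[C:5](c2ccccn2)[CH2:9][S:4][O:2]1`? A ring of five atoms closes, with S4 and O2 as neighbours in it and no formal charge on either. C1 bears its hydrogen and O2, C5 bears the pyridine ring and C9, and C9 is a methylene group between S4 and C5.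

B3LYP-D3(BJ)/def2-SVP for energies, geometries and harmonic frequencies alike, ideal gases at 298.15 K and 1 atm each; in this class two molecules meet at the saddle point, and barriers count from the separated molecules. Added here are the changes in zero-point energy and thermal enthalpy and the entropy term, which is minus the temperature times the change in entropy. The barrier goes from 9.9 kcal/mol in electronic energy to 23.0 kcal/mol in free energy: by +13.1 kcal/mol. Two molecules become one unit at the saddle point, so free motion turns into vibration: the entropy term alone comes to +12.4 kcal/mol. 615 reactions of the class are counted: their median correction is +13.8 kcal/mol, and four of five run from +12.6 kcal/mol to +15.3 kcal/mol; here it lies inside that range. What to try on a further reaction of the class: add 13.8 kcal/mol, allow a margin of 1.5 kcal/mol; at least four cases in five stayed inside that. 9.9 kcal/mol plus 13.8 kcal/mol makes 23.7 kcal/mol; computed: 23.0 kcal/mol; the gap, 0.7 kcal/mol, lies inside the margin.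

How often such an estimate holds was counted on some computed cases of the class; for further cases it may hold less often.

The def2-SVP basis is too small for the bonds of oxidised sulfur. This step's electronic barrier is better taken from ωB97M-V/def2-TZVP, which on the same geometries gives 20.4 kcal/mol.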